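`[CH2:7]=[N+:3]=[N-:2].COC[CH:5]=[S:9]`

How far is the reaction energy of this step corrected, and in which direction?

Begin with the ring of atoms in which the bonds change, C7, N3, N2, C5 and S9, as the reaction draws them: `[CH2:7]=[N+:3]=[N-:2].COC[CH:5]=[S:9]>>COC[C@@H:5]1[N:2]=[N:3][CH2:7][S:9]1`.

As drawn, from left to right, this step is a 1,3-dipolar cycloaddition of a diazo compound to a thiocarbonyl group.

On the left stand two molecules. Diazomethane, `[CH2:7]=[N+:3]=[N-:2]`, is a chain of three heavy atoms: the methylene end C7, the central N3 with a formal positive charge, and the terminal N2 with a formal negative charge. The thioaldehyde, `COC[CH:5]=[S:9]`, has its carbon-sulfur double bond between C5 and S9. On the right stands one molecule, `COC[C@@H:5]1[N:2]=[N:3][CH2:7][S:9]1`, a five-membered ring with both formal charges gone. Two bonds are new: C7-S9 joins the methylene carbon to the sulfur, and N2-C5 joins the terminal nitrogen to the thioaldehyde carbon. C7-N3 drops to a single bond, and S9-C5 drops to a single bond. The methoxymethyl group stands on C5, which is a stereocentre in the product, drawn with one configuration. C7 bears only hydrogens beyond its ring bonds.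

Everything here is at B3LYP-D3(BJ)/def2-SVP in the gas phase, the geometries and harmonic frequencies too; the class is one in which two molecules become one; both reaction energies are taken between the separate, relaxed molecules of the two sides, the reactant side's energy being taken off the product side's. For this step the calculation gives a reaction energy of -34.4 kcal/mol in electronic energy and of -29.4 kcal/mol with zero-point energy: its correction is +5.0 kcal/mol. The correction is a change in zero-point energy, the energy that every vibration keeps even at absolute zero: one molecule made from two has more vibrations than the two had together. Class aside, over 22,029 computed steps in which two molecules become one, none larger than 28 non-hydrogen atoms, the corrections have their median at +4.5 kcal/mol; +3.4 kcal/mol to +5.6 kcal/mol holds four in five; for a step whose class is not counted, that gives: electronic reaction energy plus 4.5 kcal/mol, margin 1.1 kcal/mol. That margin comes from the classes counted, most of them cycloadditions, and holds less often outside them. For the 71 steps counted in this class alone the correction has a median of +4.0 kcal/mol and spans +3.4 kcal/mol to +4.7 kcal/mol in four cases of five; this step's own correction lies over that range. The finer rule puts the reaction energy with zero-point energy of a further step of the class at its electronic reaction energy plus 4.0 kcal/mol, margin 0.7 kcal/mol, as far as that range reaches from the median; both margins are on the correction between the two kinds of energy, neither on the level's own error. For this step the coarser estimate is -29.9 kcal/mol, the computed value -29.4 kcal/mol: 0.5 kcal/mol away, inside the coarser rule's margin of 1.1 kcal/mol. The class's rule yields -34.4 kcal/mol plus 4.0 kcal/mol, that is -30.4 kcal/mol, and leaves 1.0 kcal/mol to the computed -29.4 kcal/mol: outside the class's margin of 0.7 kcal/mol; here the coarser rule comes nearer.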